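Let us begin with what the forecaster could see, and what it could not. It had the structures, the bonds that change, the level and the medium in front of it, and it had no number of the calculation. You are in the same seat now, so look at the drawing with me: `Fc1cccc([N:6]=[N+:3]=[N-:9])c1.C[CH:4]=[CH2:5]>>C[C@H:4]1[N:9]=[N:3][N:6](c2cccc(F)c2)[CH2:5]1`.

The step drawn here, read from left to right, is a 1,3-dipolar cycloaddition of an azide to an alkene.

Partner A is `[N-:9]=[N+:3]=[N:6]c1cccc(F)c1`, which bears N3, N6 and N9, and partner B is `[CH2:5]=[CH:4]C`, which bears C4 and C5.

What can you read straight off these structures? N6 carries the aromatic ring, and the fluorine stands meta to that nitrogen on the ring. N3 is the central nitrogen with the formal plus charge, and N9 is the terminal nitrogen with the formal minus charge. On the other side, C4 carries the methyl group and C5 is the methylene end. Two bonds must form, N6-C5 and N9-C4, and a ring of five atoms closes. C5-C4 drops to a single bond, and so does N6-N3.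

The forecaster had to commit on three matters: the barrier, the lengths of the two new bonds, and the look of the transition state. How did it reason on the barrier? The forecaster judged that a methyl group would activate the alkene only weakly. It reasoned that the meta fluorine would withdraw electrons inductively and lower the barrier slightly. The forecaster assumed that joining two molecules in one rigid ring would cost free energy through lost rotation and translation.

And the lengths? The forecaster reasoned that C5 would be the most open end of the alkene, and, mistakenly, that N6 would lie closer to the centre of positive character in the dipole, when in fact N6 is the nucleophilic end and both end nitrogens are bonded directly to the positive N3. It expected N6-C5 to be the shorter forming bond at the transition state. It expected N9-C4 to be the longer of the two.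

What about the position of the saddle point? The forecaster reasoned that the ring closure would release energy, and that both new bonds would still be long compared with the product. It concluded that the transition state would be central.

Now open the calculation, and begin with the geometry of the saddle point. There you find an N6-C5 distance of 2.17 Å at the transition state. The forecast of 2.10 Å for N6-C5 was 0.07 Å too short, which counts as a hit. Turn to the bond from N9, and the same structure shows an N9-C4 distance of 2.13 Å. The forecast of 2.35 Å for N9-C4 was 0.22 Å too long. Set side by side, N6-C5 at the transition state, 2.17 Å, is longer than N9-C4, 2.13 Å. For scale, the closed ring has an N6-C5 distance of 1.46 Å at the product end of the path and an N9-C4 distance of 1.49 Å.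

How far have the two new bonds come at the saddle point? Before you read any figure, fix the terms: by bond order is meant the Wiberg bond order in the IAO basis, by charge the IAO charge, at B3LYP-D3(BJ)/def2-SVP. The saddle point carries a bond order of 0.31 for N6-C5 at the transition state and a bond order of 0.36 for N9-C4. The bonds inside the two partners stand at a bond order of 1.39 for N6-N3, a bond order of 1.55 for C5-C4 and a bond order of 2.09 for N9-N3. Now put these on a scale from reactant to product: N6-C5 stands at 32% of its change in bond order, and N9-C4 stands at 37% of its change in bond order. On average the two forming bonds stand at 35% of their change in bond order. The blind forecast that the transition state would be central does not hold: the saddle point is early.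

Which way does charge move between the two molecules? At the saddle point, partner A has taken up 0.10 e of charge at the transition state, and partner B has given up 0.10 e of charge at the transition state. On the orbital side, the gap from the HOMO of partner B to the LUMO of partner A at B3LYP-D3(BJ)/def2-SVP, 5.7 eV, is smaller than the gap from the HOMO of partner A to the LUMO of partner B at B3LYP-D3(BJ)/def2-SVP, 7.0 eV.

What does it cost to reach this geometry? From here on we need energies. What follows is free energy (low modes after Grimme, 1 atm) at ωB97M-V/def2-TZVP on geometries from B3LYP-D3(BJ)/def2-SVP in the gas phase, with each barrier counted from the complex of the two partners, wherever nothing else is named. Now split the saddle point into its two partners, and ask which of them pays. In this split, the 22.1 kcal/mol of electronic energy to distort partner A, the 6.5 kcal/mol of electronic energy to distort partner B and the electronic interaction energy of -14.8 kcal/mol between them add up to the barrier of 13.8 kcal/mol in electronic energy above the separated molecules at B3LYP-D3(BJ)/def2-SVP in the gas phase.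

Then look at the whole path. The path has a single stage, and it closes with a -22.4 kcal/mol reaction energy at ωB97M-V/def2-TZVP//B3LYP-D3(BJ)/def2-SVP in the gas phase, in free energy (low modes after Grimme, 1 atm), between the minima at the two ends of the path.

How high is the climb, then? To reach the ring, the complex has to pass a 25.9 kcal/mol barrier at ωB97M-V/def2-TZVP//B3LYP-D3(BJ)/def2-SVP in the gas phase, in free energy (low modes after Grimme, 1 atm), above the complex of the two partners. The blind forecast of 28.0 kcal/mol for the barrier in free energy (low modes after Grimme, 1 atm) above the complex of the two partners at ωB97M-V/def2-TZVP//B3LYP-D3(BJ)/def2-SVP in the gas phase was 2.1 kcal/mol too high.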